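On seeing `O=[C:5]1OC2[CH:3]=[CH:2][CH:8]21` and `O=[C:5]1OC2[CH:3]3[CH:2]1[CH:8]23`, the forecaster thought of an acyl carbon walking across an alkene. What can be read off the drawings comes first. In the reactant the carbonyl carbon C5 is bonded to C8, and C8 belongs to a four-membered carbocycle that holds the double bond between C3 and C2. In the product C5 is bonded to C2, and C3 is bonded to C8. So C8-C5 breaks, C5-C2 forms and C8-C3 forms. The lactone ring has four members in the reactant and five in the product.

The forecaster reasoned that a shift of this kind gets poor help from orbital symmetry. It pictured C5 hovering over the alkene, with its old bond to C8 expected to be largely stretched and its new bond to C2 expected to be only partly made. The two distances should then be of like size, with the new bond expected to be slightly the shorter, as in a balanced migration. The forecaster argued that opening the small lactone ring would help the climb, while it thought that the product skeleton would pay back little at the saddle point. It expected a high barrier on that reasoning. With bonds partly made and partly broken, the saddle point should be central on the path.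

What has to be known first is where C5 stands at the saddle point. The optimised structure has C5-C2 at 2.00 Å at the transition state. On this forming bond, the forecast of 2.15 Å for C5-C2 came out 0.15 Å too long, which counts as a hit. How far has C5 left C8? The same bond starts with C8-C5 at 1.54 Å at the reactant end of the path, and the saddle point shows C8-C5 at 1.54 Å at the transition state. The forecast of 2.20 Å for C8-C5 came out 0.66 Å too long.

Which motion carries the molecule over the top? The saddle point has a single imaginary frequency of 361i cm-1, and of the stretching of the three forming and breaking bonds in the imaginary mode, C5-C2 makes up 92%.

How high is the climb? A convention is needed for the answer: the level is ωB97M-V/def2-TZVP//B3LYP-D3(BJ)/def2-SVP in the gas phase and the energies are given in electronic energy, unless something else is named; a barrier is counted from the minimum at the reactant end of the path. The calculation finds a barrier of 70.3 kcal/mol in electronic energy above the minimum at the reactant end of the path at ωB97M-V/def2-TZVP//B3LYP-D3(BJ)/def2-SVP in the gas phase. For this height, the blind forecast of 44.0 kcal/mol for the barrier in electronic energy above the minimum at the reactant end of the path at ωB97M-V/def2-TZVP//B3LYP-D3(BJ)/def2-SVP in the gas phase came out 26.3 kcal/mol too low.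

What remains is the place of the saddle point on the path, and that calls for bond orders; by bond order is meant the Wiberg bond order in the IAO basis, by charge the IAO charge, at B3LYP-D3(BJ)/def2-SVP. Bond by bond, C8-C3 has made 61% of its change in bond order at the transition state, and C5-C2 has made 38% of its change in bond order. For the breaking bond, C8-C5 has made 9% of its change in bond order. Over all of them, the three forming and breaking bonds have made 36% of their change in bond order on average. As to position, the blind forecast that the transition state would be central does not hold: the saddle point is early.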